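`CC[CH:4]([OH:7])[CH2:5]N.[CH2:1]=[CH2:3]`

Bonds to make and break, by label: C1-H7, C5-C3, H7-O7 and C5-C4, all in `CC[CH:4]([OH:7])[CH2:5]N.[CH2:1]=[CH2:3]>>CC[CH:4]=[O:7].N[CH2:5][CH2:3][CH3:1]`. What changes in this step is this: a carbon-carbon bond forms, a carbon-hydrogen bond forms, a carbon-carbon bond breaks, a hydrogen-oxygen bond breaks, a carbon-oxygen single bond becomes a double bond and a carbon-carbon double bond becomes a single bond; the class of this step holds steps that start from two molecules, taken from a public data set and computed anew, that share one pattern of such changes with it. Of a structure only the changing bonds, and which of them have an atom in common, decide on membership; 10 non-hydrogen atoms is the largest member's size.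

One reactant is an amino alcohol, a chain of four carbons. C4 bears the hydroxyl oxygen O7, one hydrogen and an ethyl group; H7 is the hydroxyl hydrogen on O7. C5, bonded to C4, is a methylene carbon bearing the amino group. The other reactant is ethene, with C1 and C3 as its two methylene ends, joined by a double bond and bearing two hydrogens each. The amino alcohol gives up two bonds: H7-O7 breaks at the oxygen and C5-C4 breaks in the chain. Ethene takes on two: C1-H7 forms at one end and C5-C3 forms at the other. C4-O7 rises to a double bond, and C3-C1 drops to a single bond. At the saddle point the reacting atoms C1, C3, C5, C4, O7 and H7 form a ring of six atoms. Two molecules come out. One is propanal, with C4 now a carbonyl carbon bearing O7, one hydrogen and the ethyl group. The other is propylamine, where C5 with its amino group is bonded to C3, and C1 is a methyl end bearing the former H7.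

One level throughout, B3LYP-D3(BJ)/def2-SVP, geometries and harmonic frequencies included; 298.15 K, ideal gases at 1 atm each; in this class two molecules meet at the saddle point; each barrier is taken from the separated molecules. To reach a free energy of activation the electronic barrier is corrected for zero-point energy, for thermal enthalpy and, through minus the temperature times its change, for entropy. This step's barrier is 78.9 kcal/mol in electronic energy and 85.5 kcal/mol in free energy: a correction of +6.6 kcal/mol. By itself the entropy term is +10.2 kcal/mol: two molecules that moved freely are one unit at the saddle point, and that motion is now vibration. 67 steps of the class are counted: their median correction is +9.3 kcal/mol, and four of five run from +7.6 kcal/mol to +10.8 kcal/mol; this step's correction lies under that range. With 9.3 kcal/mol added, the electronic barrier met the barrier in free energy within 1.7 kcal/mol in at least four of five counted steps; the same serves for a further step of the class. This step's own sum, 88.2 kcal/mol, misses the computed 85.5 kcal/mol by 2.7 kcal/mol: outside the margin.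

How often such an estimate holds was counted on some computed cases of the class; for further cases it may hold less often.

This step's electronic barrier is better taken from ωB97M-V/def2-TZVP, which on the same geometries gives 91.7 kcal/mol.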